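At the reactant end of the path, before any bond has started to change, there are two molecules, and the whole step can be written from them: `FC(F)(F)[C:2]#[N+:6][O-:9].C[C:3](c1ncco1)=[O:4]>>C[C@:3]1(c2ncco2)[O:9][N:6]=[C:2](C(F)(F)F)[O:4]1`. The step drawn here, read from left to right, is a 1,3-dipolar cycloaddition of a nitrile oxide to a carbonyl group.

What is the first molecule? It is trifluoroacetonitrile oxide, whose reacting part is the chain of C2, N6 and O9. C2 is joined to N6 by a triple bond. N6 carries a formal positive charge, and O9, bound to N6 by a single bond, carries a formal negative charge. The trifluoromethyl group stands on C2, the one substituent at that end of the chain.

What is the second molecule? It is a ketone, with C3 joined to O4 by a double bond. C3 carries a methyl group and an oxazole ring. The ring is attached through its carbon between the ring nitrogen and the ring oxygen, so that this carbon stands next to the reacting C3. O4 carries nothing beyond C3.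

Which new bonds appear? C2-O4 forms, and O9-C3 forms. Each end of the nitrile oxide finds one end of the carbonyl group: its carbon takes the carbonyl oxygen, and its oxygen takes the carbonyl carbon.

What becomes of the bonds already there? C2-N6 drops to a double bond, and O4-C3 drops to a single bond. O9-N6 is drawn as a single bond on both sides of the reaction. Every atom of the two molecules ends up in the one product, and the product as drawn carries no formal charge.

What does that product look like? A five-membered ring closes, running C3, O9, N6, C2, O4 and back to C3. C3 now holds O9, O4, the methyl group and the oxazole ring, four different substituents, and it is drawn with one configuration. C2 holds O4, the trifluoromethyl group and its double bond to N6.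

What lies between the two ends? At the saddle point, the reacting atoms C2, O4, C3, O9 and N6 form a ring of five atoms. How far have the two new bonds come at that point?

At B3LYP-D3(BJ)/def2-SVP in the gas phase: electronic energies, counted from the complex of the two partners; a bond's progress is the share made of its change in Wiberg bond order between the path's two ends. This step's barrier is 19.0 kcal/mol and its reaction energy -22.5 kcal/mol. The saddle point has C2-O4 at 1.86 Å (bond order 0.37) and O9-C3 at 2.40 Å (bond order 0.19). There the two forming bonds have come 28% of their way on the mean; in its class, 50 steps computed alike, the median is 30% and eight of ten lie between 27% and 31%: this step lies at the lower edge of that span, within a point of its end. Up to a reaction energy of -28.4 kcal/mol, their median, these steps make up the more downhill half, with saddle points at a median of 29%; the other half at 31%: in this class the bonds have come less far at the saddle points of the more downhill steps; this step is of the less downhill half. Three classes computed alike, in the order of their median reaction energies, each with that median and with the median of how far the bonds have come at its saddle points: a 1,3-dipolar cycloaddition of a nitrile ylide to an alkene, 168 steps: -61.8 kcal/mol, 23%; this step's class, 50 steps: -28.4 kcal/mol, 30%; a [2+2] cycloreversion of a cyclobutanone to a ketene and an alkene, 35 steps: +22.7 kcal/mol, 52%. On a next step of this step's class allow for 3 points to either side of the class's median: eight of ten or more of its steps lie within that; less far the more downhill that next step is. On the same geometries the more reliable ωB97M-V/def2-TZVP gives this step a reaction energy of -33.8 kcal/mol. At ωB97M-V/def2-TZVP the median reaction energy for this step's class would be about -38 kcal/mol in place of -28.4 kcal/mol. At ωB97M-V/def2-TZVP the median reaction energy for the 1,3-dipolar cycloaddition of a nitrile ylide to an alkene would be about -70 kcal/mol in place of -61.8 kcal/mol.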